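`CS[CH:2]=[C:5]=O.C1C[CH:9]=[CH:8]O1`

Four ketenes meet one partner in this series, and the drawn structures place the variation exactly. The partner is the same throughout, `[CH:9]1=[CH:8]OCC1`, a five-membered ring in which the double bond joins C8 and C9. C8 carries the ring oxygen, and C9 carries a ring methylene. On the ketene side, C5 is the carbon double-bonded to oxygen, while C2 is the terminal carbon and holds one hydrogen and the varied group. In the methylthio member, `CS[CH:2]=[C:5]=O`, the atom attached to C2 is sulfur, and a methyl group stands on it. The other three members put a halogen directly on C2: the chloro member `O=[C:5]=[CH:2]Cl`, the bromo member `O=[C:5]=[CH:2]Br` and the fluoro member `O=[C:5]=[CH:2]F`. As drawn, the series falls into two groups: three members joined to C2 through a halogen and one joined through sulfur.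

The methylthio member shows the labelled reaction, `CS[CH:2]=[C:5]=O.C1C[CH:9]=[CH:8]O1>>CS[C@@H:2]1[C:5](=O)[C@H:8]2OCC[C@@H:9]12`, and the other three differ from it only in the group on C2. Two bonds form in every member. C2-C9 forms and C5-C8 forms, while C2-C5 drops to a single bond and C8-C9 drops to a single bond. Each product is a four-membered ketone ring fused to the five-membered ring of the partner. In the product the varied group stands on a ring atom bonded to C9, and the ring oxygen stands on C8, which is bonded to C5.

From the structures one would expect the ranking to depend on how the group on C2 tunes the ketene. The forecaster reasoned that an electronegative group on C2 would destabilise the ketene itself and would leave C5 poorer in electrons, and that both effects would lower the barrier toward the alkene. The forecaster argued that fluorine would be the strongest in this respect and would also stand least in the way at C2-C9. The forecaster expected the inductive pull to weaken from chlorine to bromine, while the size of the atom would grow. The lone pairs of bromine were expected to stabilise the ketene by conjugation. The forecaster judged the methylthio group to be different in kind. Sulfur should donate into the ketene system, which should stabilise the starting ketene and make C5 less electrophilic. The group should also add size next to C2. The forecaster reasoned that all of this would raise the barrier. The forecaster concluded that the barriers would rise in the order fluoro, chloro, bromo, methylthio.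

For the energies that follow, the level is ωB97M-V/def2-TZVP//B3LYP-D3(BJ)/def2-SVP in the gas phase and the energies are given in electronic energy, unless something else is named; a barrier is counted from the separated molecules. On the four barriers, the blind forecast that the barriers would rise in the order the fluoro member, the chloro member, the bromo member and the methylthio member holds: in rising order of the barrier in electronic energy above the separated molecules at ωB97M-V/def2-TZVP//B3LYP-D3(BJ)/def2-SVP in the gas phase: the fluoro member, 15.8 kcal/mol; the chloro member, 22.1 kcal/mol; the bromo member, 23.9 kcal/mol; the methylthio member, 25.9 kcal/mol. The calculation gives a range of 10.1 kcal/mol between the lowest and the highest value of the barrier in electronic energy above the separated molecules at ωB97M-V/def2-TZVP//B3LYP-D3(BJ)/def2-SVP in the gas phase in the series.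

Two further quantities can be set beside these barriers, one from the end points of the reaction and one from the saddle point. The end points come in the form of reaction energies. In rising order of the reaction energy in electronic energy between the separate, relaxed molecules of the two sides at ωB97M-V/def2-TZVP//B3LYP-D3(BJ)/def2-SVP in the gas phase: the fluoro member, -37.2 kcal/mol; the chloro member, -31.0 kcal/mol; the bromo member, -29.9 kcal/mol; the methylthio member, -24.8 kcal/mol. Does the reaction energy go along with the barrier here? Among the four members, the reaction energy between the separate, relaxed molecules of the two sides rises with the barrier in electronic energy above the separated molecules at ωB97M-V/def2-TZVP//B3LYP-D3(BJ)/def2-SVP in the gas phase. Next comes the geometry of the saddle point, beginning with the lengths of the two new bonds.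

Turning to C2-C9, in rising order of the length of C2-C9 at the transition state: the bromo member, 2.55 Å, and the fluoro member, 2.57 Å, and the chloro member, 2.58 Å, about the same; the methylthio member, 2.74 Å. Along C5-C8 the optimised structures give a C5-C8 distance of 1.78 Å at the transition state of the fluoro member and a C5-C8 distance of 1.73 Å at the transition state of the chloro member. The two remaining members show a C5-C8 distance of 1.74 Å at the transition state of the bromo member and a C5-C8 distance of 1.75 Å at the transition state of the methylthio member.

A second measure of how far the bonds have come is the bond order: bond orders are Wiberg bond orders in the IAO basis, at B3LYP-D3(BJ)/def2-SVP. At C2-C9, in rising order of the share of its change in bond order that C2-C9 has made at the transition state: the methylthio member, 20%; the fluoro member, 26%, and the chloro member, 28%, and the bromo member, 29%, about the same. C5-C8 stands at 61% of its change in bond order at the transition state of the fluoro member, and C5-C8 stands at 64% of its change in bond order at the transition state of the methylthio member. C5-C8 stands at 66% of its change in bond order at the transition state of the chloro member, and C5-C8 stands at 66% of its change in bond order at the transition state of the bromo member.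

Each member can also be read on its own, with the two new bonds set against each other. C5-C8 is further along than C2-C9 at the transition state of the chloro member, and at the transition state of the fluoro member, C5-C8 is further along than C2-C9. At the transition state of the bromo member, C2-C9 is less advanced than C5-C8, and at the transition state of the methylthio member, C5-C8 is further along than C2-C9. As for the place of the saddle point on the path, the transition state is central in all four members.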